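Let us put the aldehyde `C1C[C@H:7]2N1[C@H:6]2[CH:5]=[O:3]` on the board and start where the forecaster starts. On seeing the structures, the forecaster thought of an intramolecular hydrogen transfer. H7 sits on the bridgehead carbon C7, which belongs to both the three-membered and the four-membered ring around the nitrogen. The aldehyde group hangs on C6, the neighbour of C7. In the step as drawn, C7-H7 breaks and O3-H7 forms, and we arrive at `C1C[C+:7]2N1[C@H:6]2[CH-:5][OH:3]`, with a formal positive charge on C7 and a formal negative charge on C5. The reacting atoms C7, C6, C5, O3 and H7 close a ring of five atoms.

Now the reasoning. The forecaster judged that the cyclic arrangement itself would cost little in geometry. It reasoned that the electronic demands would be the severe part. The forecaster argued that the bond from C7 to its hydrogen should be hard to cleave toward a cation. It thought the neighbouring nitrogen would offer only limited help, since its lone pair was assumed to be poorly aligned within two small rings. The forecaster held that the carbonyl oxygen would be a weak acceptor for the hydrogen. It reasoned further that the negative charge on C5 would find no stabilising substituent. The forecaster concluded that a charge-separated product should lie high above the neutral aldehyde without a medium around it. From there the forecaster inferred that the transition state would be late, with the bond at C7 expected to be largely broken and the bond to oxygen expected to be close to a normal hydroxyl bond. The forecaster also expected a barrier above what neutral hydrogen shifts would usually need.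

So much for what the structures alone suggest to one reader. We turn to the geometry of the saddle point. At the start the calculation gives C7-H7 measuring 1.10 Å at the reactant end of the path. At the top of the path it gives lengths of 1.24 Å for O3-H7 and 1.54 Å for C7-H7 at the transition state, and the mode that carries the system over has a single imaginary frequency of 1708i cm-1. How is that motion shared between the two bonds? In the calculation, O3-H7 makes up 55% of the stretching of the two forming and breaking bonds in the imaginary mode.

How far have the bonds come at that point? A word on terms: by bond order is meant the Wiberg bond order in the IAO basis, by charge the IAO charge, at B3LYP-D3(BJ)/def2-SVP. The calculation gives O3-H7 with a bond order of 0.46 at the transition state and C7-H7 with a bond order of 0.43. Expressed as progress, the two forming and breaking bonds have made 54% of their change in bond order on average. On the sequence, along the path O3-H7 and C7-H7 change together, and the path has a single stage. The hydrogen in flight carries a charge of 0.26 e on H7 at the transition state, and the calculation puts a charge of -0.11 e on C7.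

Now we need the energies, and a convention for them: what follows is electronic energy at M06-2X/def2-TZVP on geometries from B3LYP-D3(BJ)/def2-SVP in the gas phase wherever nothing else is named, with each barrier counted from the minimum at the reactant end of the path. For the climb the calculation gives a barrier of 98.8 kcal/mol in electronic energy above the minimum at the reactant end of the path at M06-2X/def2-TZVP//B3LYP-D3(BJ)/def2-SVP in the gas phase. For the whole step it gives a reaction energy of 66.9 kcal/mol in electronic energy between the minima at the two ends of the path at M06-2X/def2-TZVP//B3LYP-D3(BJ)/def2-SVP in the gas phase.

We go through the guesses one by one. On the bond to oxygen: the blind forecast of 1.15 Å for O3-H7 at the transition state came out 0.09 Å too short, which counts as a hit. On the bond at the bridgehead: the forecast of 1.45 Å for C7-H7 came out 0.09 Å too short, which counts as a hit. On where the saddle point lies along the path: the blind forecast that the transition state would be late does not hold: the saddle point is central. On the height of the climb: the blind forecast of 55.0 kcal/mol for the barrier in electronic energy above the minimum at the reactant end of the path at M06-2X/def2-TZVP//B3LYP-D3(BJ)/def2-SVP in the gas phase came out 43.8 kcal/mol too low.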